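`C[C@H](Br)[CH:1]=[O+:3][BH3-:5]`

You have H5-C1 to make and B5-H5 to break, and you can find both in the reaction as drawn: `C[C@H](Br)[CH:1]=[O+:3][BH3-:5]>>C[C@H](Br)[CH2:1][O:3][BH2:5]`. The step drawn here, read from left to right, is a hydride shift from boron to carbon in the Lewis adduct of a borane and a carbonyl compound. What is the reactant? On the left, boron B5 carries three hydrogens, H5 among them, and a formal negative charge, and it is bonded to O3, which bears a formal positive charge and a double bond to C1. What sits on C1? One hydrogen, and a neighbouring stereocentre with a bromine, a methyl group and a hydrogen. And the product? On the right, the former H5 stands on C1, which now has two hydrogens, C1-O3 drops to a single bond, and B5 keeps two hydrogens. Where have the charges gone? O3 and B5 are drawn neutral. The zero of every barrier is the reactant at its lowest located minimum; no structure was relaxed in a solvent model: each such model acts on the gas-phase geometries as they are; one level serves throughout, B3LYP-D3(BJ)/def2-SVP, and the energies are electronic. The barrier of this step is 14.6 kcal/mol in the gas phase, 16.6 kcal/mol in a conductor-like polarizable continuum model of toluene, and the shift is +2.0 kcal/mol. Among the steps counted for the class, 257 in all, eight of ten shifts lie from +1.1 kcal/mol to +1.9 kcal/mol, around a median of +1.5 kcal/mol; this step belongs to those counted and lies above that span. Should a further step of the class come up, add 1.5 kcal/mol to its barrier in the gas phase to estimate the one in the conductor-like model of toluene, plus or minus 0.4 kcal/mol, the span's greatest distance from the median; such a margin leaves the continuum model's own error aside. Carried out on this step, the rule gives 14.6 kcal/mol plus 1.5 kcal/mol, that is 16.1 kcal/mol; the barrier computed in the conductor-like model of toluene is 16.6 kcal/mol, a distance of 0.5 kcal/mol, outside the margin; with nothing added the gap would be 2.0 kcal/mol.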